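In the reactant `C/[C:3](N[C:2](O)=[O:8])=[CH:4]/N` the alkene carbon C3 carries a methyl group and the nitrogen of a carbamic acid unit, while its partner C4 carries a hydrogen and an amino group. The carbamic carbon C2 is held to C3 through that one nitrogen, and it bears a hydroxyl group and the carbonyl oxygen O8. The two double bonds thus lie one atom apart within a single molecule. In the product `C[C@:3]12N[C@@:2]1(O)[O:8][C@H:4]2N` they have been joined across each other. The bond C2-C3 forms and closes a three-membered ring with the bridging nitrogen. The bond C4-O8 forms and closes a four-membered ring of C2, C3, C4 and O8. The bond C3-C4 drops to a single bond, and so does C2-O8. At the saddle point the reacting atoms form a ring of four atoms.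

How high is the climb to this saddle point, and how much does the number move when the same structures are evaluated at another level? A convention is needed at this point: the level is B3LYP-D3(BJ)/def2-SVP in the gas phase and the energies are given in electronic energy, unless something else is named; a barrier is counted from the minimum at the reactant end of the path. For the geometry's own level the calculation gives a barrier in electronic energy above the minimum at the reactant end of the path at B3LYP-D3(BJ)/def2-SVP in the gas phase that comes to 78.2 kcal/mol. For the step as a whole the calculation gives a 65.3 kcal/mol reaction energy in electronic energy between the minima at the two ends of the path at B3LYP-D3(BJ)/def2-SVP in the gas phase.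

What do the two single-point levels give on these structures? Here the calculation gives a barrier in electronic energy above the minimum at the reactant end of the path at M06-2X/def2-TZVP//B3LYP-D3(BJ)/def2-SVP in the gas phase that comes to 75.5 kcal/mol, and beside it stands a 57.4 kcal/mol reaction energy in electronic energy between the minima at the two ends of the path at M06-2X/def2-TZVP//B3LYP-D3(BJ)/def2-SVP in the gas phase. Against the geometry's own level, in electronic energy in the gas phase, the change from B3LYP-D3(BJ)/def2-SVP to M06-2X/def2-TZVP//B3LYP-D3(BJ)/def2-SVP lowers the barrier, counted from the minimum at the reactant end of the path, by 2.7 kcal/mol. The remaining level yields a barrier in electronic energy above the minimum at the reactant end of the path at ωB97M-V/def2-TZVP//B3LYP-D3(BJ)/def2-SVP in the gas phase that comes to 73.3 kcal/mol, accompanied by a 56.7 kcal/mol reaction energy in electronic energy between the minima at the two ends of the path at ωB97M-V/def2-TZVP//B3LYP-D3(BJ)/def2-SVP in the gas phase. For this saddle point, in electronic energy in the gas phase, the change from B3LYP-D3(BJ)/def2-SVP to ωB97M-V/def2-TZVP//B3LYP-D3(BJ)/def2-SVP lowers the barrier, counted from the minimum at the reactant end of the path, by 4.8 kcal/mol.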